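Student: which bonds change in this step, and how high is the barrier?

Tutor: Begin with the two molecules and their frontier orbitals. Partner A is `[O-:1]/[C:2](=C\C(F)(F)F)[NH+:7]1CCC1`, which bears O1, C2, H7 and N7, and partner B is `[OH2:3]`, which bears O3 and H3. A word on the energies: the setting, unless another is named: electronic energy with zero-point energy, B3LYP-D3(BJ)/ma-def2-SVP (with p functions on hydrogen), a conductor-like polarizable continuum model of water, with a barrier measured from the complex of the two partners; the geometries were optimised in that medium too. For partner A, the calculation places the HOMO of partner A at -6.1 eV and the LUMO of partner A at -0.2 eV. Partner B has the HOMO of partner B at -8.8 eV and the LUMO of partner B at 1.2 eV. Which pair of frontier orbitals stands closer in energy? The gap from the HOMO of partner B to the LUMO of partner A, 8.7 eV, is larger than the gap from the HOMO of partner A to the LUMO of partner B, 7.3 eV.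

Now the drawing, read atom by atom: `FC(F)(F)/C=[C:2](/[NH+:7]1CCC1)[O-:1].[OH2:3]>>FC(F)(F)/C=[C:2](/[N:7]1CCC1)[OH:1].[OH2:3]`. The step drawn here, read from left to right, is a proton transfer step of an addition of a nitrogen nucleophile to a heterocumulene (the proton moves in the zwitterion over one relay molecule).

The nitrogen of partner A is part of a four-membered ring. On the left, N7 carries H7 and a formal positive charge, while O1 on C2 carries a formal negative charge. Partner B holds H3 on O3. On the right, O1 carries the former H3, N7 has lost H7, and neither atom carries a formal charge. A trifluoromethyl group stands on the carbon doubly bonded to C2, and that double bond is drawn on both sides. Four bonds are in play: H7-N7 and O3-H3 break, while H7-O3 and O1-H3 form.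

That leaves several open questions. Do all four bonds change in the same step? How far has each one come at the saddle point? Where does that point lie between the two ends?

The optimised saddle point has lengths of 1.27 Å for H7-O3 and 1.14 Å for O1-H3 and 1.24 Å for H7-N7 and 1.29 Å for O3-H3 at the transition state. To judge progress, we need a common measure: the bond orders are of Wiberg's kind, in the IAO basis and the charges are IAO charges. For the two bonds that H3 touches, O1-H3 stands at 64% of its change in bond order at the transition state, and O3-H3 stands at 62% of its change in bond order. For the two bonds that H7 touches, H7-N7 stands at 38% of its change in bond order, and H7-O3 stands at 41% of its change in bond order. Set side by side, at the transition state, O1-H3 and O3-H3 are about equally far along, and at the transition state, H7-O3 is less advanced than O3-H3.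

What about the step as a whole? On average the four forming and breaking bonds stand at 51% of their change in bond order at the transition state, and the calculation assigns a synchronicity of 0.85 at the transition state. The saddle point is central.

Does the charge on O1 shift as H3 approaches? The path opens with O1 with a charge of -0.59 e at the reactant end of the path and arrives at O1 with a charge of -0.53 e at the transition state.

Now for your second question, the height of the climb. Moving the two hydrogens costs an 8.0 kcal/mol barrier above the complex of the two partners, in electronic energy with zero-point energy at B3LYP-D3(BJ)/ma-def2-SVP (with p functions on hydrogen) in a conductor-like polarizable continuum model of water. And where does the step end? The calculation closes it with a reaction energy of -4.7 kcal/mol between the minima at the two ends of the path, in electronic energy with zero-point energy at B3LYP-D3(BJ)/ma-def2-SVP (with p functions on hydrogen) in a conductor-like polarizable continuum model of water.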